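`N#C[C:9]1=[C:4](Oc2ccccc2)[C@@H:8]2O[C@H:5]1[CH:1]=[CH:7]2>>N#C[c:9]1[c:4](Oc2ccccc2)[cH:8]o[cH:5]1.[CH:7]#[CH:1]`

`N#C[C:9]1=[C:4](c2ccccc2F)[C@H:8]2O[C@@H:5]1[CH:1]=[CH:7]2>>N#C[c:9]1[c:4](-c2ccccc2F)[cH:8]o[cH:5]1.[CH:7]#[CH:1]`

Read from left to right, both reactions drawn here are of one class: each is a retro-Diels-Alder loss of an alkyne from a 7-oxanorbornadiene to a furan.

Both reactions start from the same bicyclic skeleton: a six-membered carbon ring bridged by one oxygen atom, with two carbon-carbon double bonds in the ring and a cyano group on one of them. The oxygen links the bridgehead carbons C5 and C8. C5 is also bonded to C9 and C1, and C8 to C4 and C7. The double bond C4-C9 carries the substituents, with the cyano group on C9, while the double bond C1-C7 has one hydrogen on each carbon.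

In both the phenoxy member and the 2-fluorophenyl member, C8-C7 and C5-C1 break, and the drawing shows no new bond between atoms that were apart. C8-C4 rises to a double bond, C9-C5 rises to a double bond, and C4-C9 drops to a single bond. C1-C7 becomes the triple bond of acetylene. The oxygen keeps both its carbon-oxygen bonds and becomes the ring oxygen of the furan.

The one change sits on C4. The phenoxy member has a phenoxy group there, joined through its oxygen atom. The 2-fluorophenyl member has a benzene ring joined directly through carbon, with fluorine on the ring carbon next to the point of attachment. C4 belongs to neither breaking bond; it is bonded directly to C8, one end of C8-C7.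

The products are acetylene, the same in both, and a furan carrying the cyano group on C9 and the varied group on C4, with hydrogens on C5 and C8.

A barrier means, for both members, the height above the reactant at its lowest located minimum; a gap is called only where it is larger than 1.0 kcal/mol; both kinds of energy are computed on one set of geometries, optimised at B3LYP-D3(BJ)/def2-SVP, with the harmonic frequencies from there; the level B3LYP-D3(BJ)/def2-SVP and the gas phase apply to every barrier here; for the free energies every molecule counts as an ideal gas at 1 atm and 298.15 K.

In electronic energy one finds a barrier of 40.8 kcal/mol for the phenoxy member and of 39.1 kcal/mol for the 2-fluorophenyl member; the 2-fluorophenyl member's is the lower by 1.7 kcal/mol.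

For the phenoxy member the barrier in free energy is 37.2 kcal/mol, for the 2-fluorophenyl member it is 35.2 kcal/mol, a gap of 2.0 kcal/mol with the 2-fluorophenyl member as the lower.

With the change of the kind of energy the phenoxy member's barrier moves by -3.6 kcal/mol and the 2-fluorophenyl member's by -3.9 kcal/mol; the 2-fluorophenyl member's barrier less the phenoxy member's makes a gap of -1.7 kcal/mol before the change and of -2.0 kcal/mol after, a move of 0.3 kcal/mol.

For the 202 pairs counted in this class, which 157 reactions make up, the median size of a barrier's move is 3.7 kcal/mol, that of a gap's move 0.2 kcal/mol; 0.5 kcal/mol or less is the move of eight gaps in ten; of the 95 pairs whose gap is called in electronic energy, the order in free energy is the same in 82, the reverse in none and too close to call in 13; this pair is one of those counted.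

Where a further pair of the class comes in, the estimate of the gap in free energy is the gap in electronic energy, to within 0.5 kcal/mol in eight cases of ten; a barrier by itself moves by 3.7 kcal/mol in the median, at least twice as far as a gap (0.2 kcal/mol); the 0.5 kcal/mol comes from the spread of the gaps' moves and says nothing of the error of the harmonic treatment.

With 0.3 kcal/mol, the move of this pair's gap lies within the allowance of 0.5 kcal/mol; the 2-fluorophenyl member has the lower barrier in electronic energy and in free energy alike: the order holds.

How often such an estimate holds was counted on some computed cases of the class; for further cases it may hold less often.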